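`C=C[C:5]([CH:9]=[CH2:6])=[O:1].c1ccc(S[CH:8]=[CH2:3])cc1>>C=C[C:5]1=[CH:9][CH2:6][CH2:3][C@@H:8](Sc2ccccc2)[O:1]1`

`C=C[C:5]([CH:9]=[CH2:6])=[O:1].CC(C)O[CH:8]=[CH2:3]>>C=C[C:5]1=[CH:9][CH2:6][CH2:3][C@H:8](OC(C)C)[O:1]1`

The two reactions drawn here belong to one class: read from left to right, each is a hetero-Diels-Alder reaction of a heterodiene with an alkene.

The phenylthio member and the isopropoxy member share one heterodiene, divinyl ketone, `C=C[C:5](=[O:1])[CH:9]=[CH2:6]`. Its oxygen O1 is double-bonded to C5, and C5 carries two vinyl groups. The reacting chain of four atoms runs O1, C5, C9, C6, with C6 as a methylene end; the second vinyl group on C5 stays as drawn. The partner in each member is an alkene with a methylene end, C3, and a substituted carbon, C8, which bears one hydrogen and the varied group. In the phenylthio member this partner is phenyl vinyl sulfide, `[CH2:3]=[CH:8]Sc1ccccc1`, where a sulfur atom joins C8 to a phenyl ring. In the isopropoxy member it is isopropyl vinyl ether, `[CH2:3]=[CH:8]OC(C)C`, where an oxygen atom joins C8 to an isopropyl group. Two bonds form in each member: C6-C3 forms between the two methylene ends, and O1-C8 forms between the ketone oxygen and the substituted alkene carbon. C5-O1 drops to a single bond, C6-C9 drops to a single bond, C3-C8 drops to a single bond, and C9-C5 rises to a double bond. The one group that differs sits directly on C8, an atom that gains a bond. The ring that closes has six members, O1, C5, C9, C6, C3 and C8, and each product is a dihydropyran with a vinyl group on C5: `C=C[C:5]1=[CH:9][CH2:6][CH2:3][C@@H:8](Sc2ccccc2)[O:1]1` carries phenylthio on C8, and `C=CC1=CCC[C@H](OC(C)C)O1` carries isopropoxy there.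

The level B3LYP-D3(BJ)/def2-SVP and the gas phase apply to every barrier here; which barrier is the lower is said only for gaps over 1.0 kcal/mol; each structure is optimised at B3LYP-D3(BJ)/def2-SVP, and the harmonic frequencies are computed on it at the same level; both members' barriers are counted from the separated molecules; to get the zero-point-corrected energy, the harmonic vibrations' zero-point energy is added to the electronic energy. Each member's transition state is the exo one; the endo paths are not compared here.

In electronic energy one finds a barrier of 9.4 kcal/mol for the phenylthio member and of 7.0 kcal/mol for the isopropoxy member: the two lie 2.4 kcal/mol apart, and the isopropoxy member has the lower barrier.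

The barriers in the zero-point-corrected energy are 11.1 kcal/mol for the phenylthio member and 8.5 kcal/mol for the isopropoxy member: the two lie 2.6 kcal/mol apart, and the isopropoxy member has the lower barrier.

Between electronic energy and the zero-point-corrected energy the two barriers move by +1.7 kcal/mol (the phenylthio member) and +1.5 kcal/mol (the isopropoxy member); the isopropoxy member's barrier less the phenylthio member's makes a gap of -2.4 kcal/mol before the change and of -2.6 kcal/mol after, a move of 0.2 kcal/mol.

With 114 pairs of 146 reactions of this class counted, the sizes of the moves have these medians: 1.7 kcal/mol for a barrier, 0.2 kcal/mol for a gap; for eight of ten gaps the move is 0.2 kcal/mol or less; where the gap is called in electronic energy, in 66 pairs, the order holds in the zero-point-corrected energy in 65, turns in none and is too close to call in 1; this pair is one of those counted.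

Turning to a further pair of the class, the gap in the zero-point-corrected energy is estimated as the gap in electronic energy, plus or minus 0.2 kcal/mol in eight cases of ten; a barrier by itself moves by 1.7 kcal/mol in the median, at least twice as far as a gap (0.2 kcal/mol); these numbers are on the change of the kind of energy alone, not on how true the harmonic treatment is.

This pair's own move of the gap, 0.2 kcal/mol, lies within the 0.2 kcal/mol that covers eight cases of ten; the isopropoxy member has the lower barrier in electronic energy and in the zero-point-corrected energy alike: the order holds.

How often such an estimate holds was counted on some computed cases of the class; for further cases it may hold less often.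

On the same geometries the more reliable ωB97M-V/def2-TZVP gives electronic barriers of 18.5 kcal/mol for the phenylthio member and 14.7 kcal/mol for the isopropoxy member.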